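How high is the barrier when an iridium complex hands a hydride and a proton to an aromatic aldehyde? The step is drawn as follows. `COc1c2c(c(C(C)=O)c(OC)c1[CH:3]=[O:5])OC(C)(C)CC2.[IrH+:6]<-1<-2<-3<-4<-5(<-[c]6([c]5(C)[c]4(C)[c-]2(C)[c]36C)C)[N:7](CC[NH2:4]1)S(=O)(=O)C>>COc1c2c(c(C(C)=O)c(OC)c1[CH2:3][OH:5])OC(C)(C)CC2.[Ir+:6]<-1<-2<-3<-45(<-[c]6(C)[c]1(C)[c]2([c-]3([c]64C)C)C)[NH:4]CC[N:7]5S(=O)(=O)C`. The step is a transfer of two hydrogens, one from iridium and one from nitrogen, to a carbonyl group. In the starting complex Ir6 carries pentamethylcyclopentadienyl and a mesylated ethylenediamine. A neural network potential named OrbMol v2 supplied the energies and geometries. On the metal side, the sulfonyl group sits on N7, an ethane bridge links N7 to N4, and N4 bears H4, while H6 sits on Ir6 as the hydride. On the substrate side, C3 carries a double bond to O5 and stands on a benzene ring between methoxy groups, and an acetyl group and a fused oxygen ring with a dimethyl carbon complete that arene. By the drawing, C3-H6 and O5-H4 form, and Ir6-H6 and N4-H4 break. At the end of the step, C3 and O5 make up a benzylic alcohol, and Ir6 keeps both nitrogens of the chelate. The whole is neutral, as the charges drawn on the metal and on its ring cancel. The two molecules lie together as a single complex at the start and at the end. This is one step of the cycle, from a complex treated as formed.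

The drawing leaves some matters open. On which side of the complex does the aromatic ring on C3 lie? The aromatic ring on C3 points away from the ring ligand of Ir6, and the opposite arrangement was not computed. Do the hydride and the proton travel at one time, or does one lead? The hydride still bridges metal and carbon at the transition state, nearer to carbon, while the proton is on the move. How far has each bond gone along the way? Ir6-H6 moves from 1.60 Å in the reactant form to 1.91 Å in the transition structure. N4-H4 is 1.02 Å in the reactant form and 1.16 Å at the saddle. C3-H6 moves from 1.21 Å in the transition state to 1.09 Å in the product form. At the transition state the angle Ir6-H6-C3 comes to 151°. In the product form O5-H4 comes to 0.98 Å. No length is given for O5-H4 in the transition state, where the method is less sure. What do the carbonyl and the chelate do meanwhile? O5-C3 passes from 1.22 Å through 1.33 Å at the saddle point to 1.42 Å. Ir6-N4 runs from 2.15 Å through 2.10 Å in the transition state to 1.96 Å. Ir6-N7 goes from 2.10 Å in the reactant form to 2.07 Å at the saddle and to 2.04 Å in the product form.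

The energies come last. OrbMol v2 approximates ωB97M-V/def2-TZVPD; a small network trained at that level on similar steps corrected its electronic energies. The electronic energies include no zero-point energy, while a hydrogen moves in this step. The zero is the first minimum, in gas-phase electronic energy. This step carries a barrier that comes to 19.5 kcal/mol and a return barrier of 16.2 kcal/mol. A single arrangement and conformer of the partners was followed, and a lower one is not ruled out. The step ends 3.3 kcal/mol above its start.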